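`c1coc([C:2]#[C:9][CH2:4][S:1][CH:7]=[CH2:5])c1`

A: Look at the chain as drawn. C2 carries the furan ring and is triple-bonded to C9, C9 carries the methylene C4, and C4 is bonded to sulfur S1. On the other side of S1 stands a vinyl group, with C7 attached to sulfur and C5 as its terminal methylene.

B: And the step as drawn?

A: `c1coc([C:2]#[C:9][CH2:4][S:1][CH:7]=[CH2:5])c1>>c1coc([C:2]([CH2:5][CH:7]=[S:1])=[C:9]=[CH2:4])c1`

B: Which bonds have to change, going by the two structures?

A: C5-C2 forms as a new bond, and S1-C4 breaks. C7-S1 rises to a double bond, C4-C9 rises to a double bond, and C5-C7 drops to a single bond. C9-C2 is drawn triple on the left and double on the right. The furan ring stays on C2, drawn alike on both sides. The step drawn here, read from left to right, is a propargyl Claisen-type [3,3]-sigmatropic rearrangement to an allene.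

B: Where was the geometry found?

A: The saddle point and the minima on both sides were optimised at B3LYP-D3(BJ)/def2-SVP, and at the saddle point the reacting atoms form a ring of six atoms. Every other level is a single point on those geometries.

B: Two open questions, then. How high is the barrier at the geometry's own level, and how far does the number differ at the other levels?

A: Energies are given in electronic energy at B3LYP-D3(BJ)/def2-SVP in the gas phase and a barrier is counted from the reactant at its lowest located minimum, unless something else is named. The calculation gives a 22.5 kcal/mol barrier at B3LYP-D3(BJ)/def2-SVP in the gas phase, in electronic energy, above the reactant at its lowest located minimum. The step as a whole comes with a reaction energy of -8.6 kcal/mol at B3LYP-D3(BJ)/def2-SVP in the gas phase, in electronic energy, between the reactant and the product, each at its lowest located minimum.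

B: Take B3LYP/def2-SVP next. What barrier and what reaction energy come out?

A: That single point yields a 25.9 kcal/mol barrier at B3LYP/def2-SVP//B3LYP-D3(BJ)/def2-SVP in the gas phase, in electronic energy, above the reactant at its lowest located minimum. For the step as a whole it has a reaction energy of -6.4 kcal/mol at B3LYP/def2-SVP//B3LYP-D3(BJ)/def2-SVP in the gas phase, in electronic energy, between the reactant and the product, each at its lowest located minimum. Set against B3LYP-D3(BJ)/def2-SVP, B3LYP/def2-SVP//B3LYP-D3(BJ)/def2-SVP raises the barrier, counted from the reactant at its lowest located minimum, by 3.4 kcal/mol; both barriers are in electronic energy in the gas phase.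

B: And the remaining single point, at B3LYP-D3(BJ)/6-31G(d)?

A: Here the calculation arrives at a 20.1 kcal/mol barrier at B3LYP-D3(BJ)/6-31G(d)//B3LYP-D3(BJ)/def2-SVP in the gas phase, in electronic energy, above the reactant at its lowest located minimum. Beside it stands a reaction energy of -9.5 kcal/mol at B3LYP-D3(BJ)/6-31G(d)//B3LYP-D3(BJ)/def2-SVP in the gas phase, in electronic energy, between the reactant and the product, each at its lowest located minimum. Set against B3LYP-D3(BJ)/def2-SVP, B3LYP-D3(BJ)/6-31G(d)//B3LYP-D3(BJ)/def2-SVP lowers the barrier, counted from the reactant at its lowest located minimum, by 2.4 kcal/mol; both barriers are in electronic energy in the gas phase.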